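Notes to self on what "the barrier" means for this cycloaddition. Start from the drawings. The diene `FC(F)(F)[C:3]([CH:1]=[CH2:6])=[CH2:8]` carries a trifluoromethyl group on C3, next to the methylene end C8; the other methylene end, C6, hangs on C1, which bears only hydrogen. The partner `C[N:7]=[O:5]` has a methyl group on N7 and nothing on O5. The whole step is `FC(F)(F)[C:3]([CH:1]=[CH2:6])=[CH2:8].C[N:7]=[O:5]>>C[N:7]1[CH2:8][C:3](C(F)(F)F)=[CH:1][CH2:6][O:5]1`. C8-N7 forms and C6-O5 forms, which closes the ring of `C[N:7]1[CH2:8][C:3](C(F)(F)F)=[CH:1][CH2:6][O:5]1`. C3-C1 rises to a double bond, while C8-C3 drops to a single bond, C1-C6 drops to a single bond and N7-O5 drops to a single bond. The reacting atoms form a ring of six atoms at the transition state, and the shape is endo.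

What would one say without a computer? The forecaster reasoned that the nitrogen-oxygen pi bond is weak and takes up electron density from the diene readily, so the barrier should lie below that of an all-carbon cycloaddition. It reasoned that the trifluoromethyl group drains the diene, so the barrier should go up again. For the reaction energy, the forecaster argued that two pi bonds are traded for two sigma bonds, and it expected a strongly favourable balance.

Convention for everything below: the level is ωB97M-V/def2-TZVP//B3LYP-D3(BJ)/def2-SVP in the gas phase and the energies are given in electronic energy, unless something else is named; a barrier is counted from the separated molecules. For the saddle point the calculation finds a 10.2 kcal/mol barrier in electronic energy above the separated molecules at ωB97M-V/def2-TZVP//B3LYP-D3(BJ)/def2-SVP in the gas phase. The blind forecast of 15.0 kcal/mol for the barrier in electronic energy above the separated molecules at ωB97M-V/def2-TZVP//B3LYP-D3(BJ)/def2-SVP in the gas phase was 4.8 kcal/mol too high. On the product side it arrives at a reaction energy in electronic energy between the separate, relaxed molecules of the two sides at ωB97M-V/def2-TZVP//B3LYP-D3(BJ)/def2-SVP in the gas phase that comes to -38.2 kcal/mol. As for the energy of the whole step, the blind forecast of -30.0 kcal/mol for the reaction energy in electronic energy between the separate, relaxed molecules of the two sides at ωB97M-V/def2-TZVP//B3LYP-D3(BJ)/def2-SVP in the gas phase was 8.2 kcal/mol too high.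

Now the same saddle point in other kinds of energy. With the vibrational ground level counted in, going from electronic energy to electronic energy with zero-point energy at B3LYP-D3(BJ)/def2-SVP in the gas phase raises the barrier, counted from the separated molecules, by 2.2 kcal/mol. The thermal step comes next: going from electronic energy to enthalpy at B3LYP-D3(BJ)/def2-SVP in the gas phase raises the barrier, counted from the separated molecules, by 1.3 kcal/mol. The harmonic free energy is a 25.0 kcal/mol barrier in free energy (harmonic, 1 atm) above the separated molecules at ωB97M-V/def2-TZVP//B3LYP-D3(BJ)/def2-SVP in the gas phase. The standard state of a free energy says at which fixed concentration or pressure each species is counted, and for dissolved species the custom is one mole per litre. With that choice the computed value is a 23.1 kcal/mol barrier in free energy (harmonic, 1 M) above the separated molecules at ωB97M-V/def2-TZVP//B3LYP-D3(BJ)/def2-SVP in the gas phase. Treating the soft vibrations after Grimme leaves a 25.4 kcal/mol barrier in free energy (low modes after Grimme, 1 atm) above the separated molecules at ωB97M-V/def2-TZVP//B3LYP-D3(BJ)/def2-SVP in the gas phase.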